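What do the structures show? `C([C@@H]1[N:9](C2CCN(c3n[nH]c(n3)N)CC2)C[C@@H]2CCCCN2C1)c1ccc(cc1)Cl.C[CH2:7][Br:3]>>C[CH2:7][N@@+:9]1(C2CCN(c3n[nH]c(N)n3)CC2)C[C@@H]2CCCCN2C[C@@H]1Cc1ccc(Cl)cc1.[Br-:3]` N9 carries three carbons: a ring methylene, a ring carbon bearing a chlorobenzyl group, and a carbon of a second saturated ring, whose nitrogen holds the amino-substituted triazole. C7 carries a methyl group, two hydrogens and Br3. In the product N9 bears four carbons and a positive formal charge, and Br3 stands alone as bromide. So N9-C7 forms and C7-Br3 breaks. As drawn, the step is a halide displacement at carbon by a tertiary amine.

What has to be known before anyone quotes a barrier for this saddle point? Which kind of energy is meant? From what zero is it counted? Does the number stay put when either one changes?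

Take one convention to begin with: gas-phase electronic energy is meant, counted from the separate molecules, save where noted. OrbMol v2 (a neural network potential) supplied the energies and structures. The step then carries a 28.2 kcal/mol barrier, in electronic energy, above the separate molecules. The barrier is that of one starting conformer.

Electronic energy alone contains no vibrations, and a sceptic asks what they do to that number. The treatment of low modes after Grimme gives each vibration an entropy between that of a harmonic oscillator and that of a free rotor, closer to the rotor the softer the vibration, while zero-point energy and enthalpy stay harmonic. Free energy (Grimme's treatment of low modes, 298 K, 1 atm) instead of electronic energy lifts the barrier from the separated molecules by 14.7 kcal/mol. That leaves a 42.9 kcal/mol barrier, in free energy, above the separated molecules.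

And from where is the count made? Two zeros stand side by side for these two reactants. The electronic barrier is 4.3 kcal/mol higher from the complex of the two partners than from the separated molecules. From that second zero the computation gives a 32.5 kcal/mol barrier, in electronic energy, above the complex of the two partners. The last figure for the same saddle point is a 35.5 kcal/mol barrier, in free energy, above the two partners' complex. The potential was built to copy ωB97M-V/def2-TZVPD.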